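On the left, `C[N-:9][N+:3]#[C:7]C(F)(F)F` carries a methyl group on N9 and a trifluoromethyl group on C7, with N3 between those two ends. Its partner `COCC[C:8]#[CH:4]` has a bare hydrogen on C4 and a methoxyethyl chain on C8. The whole change is `C[N-:9][N+:3]#[C:7]C(F)(F)F.COCC[C:8]#[CH:4]>>COCC[c:8]1[n:9](C)[n:3][c:7](C(F)(F)F)[cH:4]1`.

As drawn, from left to right, this step is a 1,3-dipolar cycloaddition of a nitrile imine to an alkyne. The new bonds are C7-C4 and N9-C8. They close the ring of `COCCc1cc(C(F)(F)F)nn1C`.

The forecaster reasoned that the trifluoromethyl group would pull electrons from the dipole. It reasoned that this should suit the weakly donating alkyl chain and ease the climb. The forecaster also reasoned that the step would trade a high-energy dipole and two pi bonds for two new single bonds and a stabilised ring. It expected a step that would run downhill.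

What follows is electronic energy at ωB97M-V/def2-TZVP on geometries from B3LYP-D3(BJ)/def2-SVP in the gas phase, with each barrier counted from the separated molecules, wherever nothing else is named. The saddle point stands at a barrier of 10.2 kcal/mol above the separated molecules, in electronic energy at ωB97M-V/def2-TZVP//B3LYP-D3(BJ)/def2-SVP in the gas phase. On the height of that climb, the blind forecast of 13.0 kcal/mol for the barrier in electronic energy above the separated molecules at ωB97M-V/def2-TZVP//B3LYP-D3(BJ)/def2-SVP in the gas phase was 2.8 kcal/mol too high.

Next in line is a barrier of 10.6 kcal/mol above the separated molecules, in electronic energy with zero-point energy at ωB97M-V/def2-TZVP//B3LYP-D3(BJ)/def2-SVP in the gas phase. Enthalpy comes after that, with a barrier of 10.4 kcal/mol above the separated molecules, in enthalpy at ωB97M-V/def2-TZVP//B3LYP-D3(BJ)/def2-SVP in the gas phase. Free energy then brings a barrier of 23.2 kcal/mol above the separated molecules, in free energy (harmonic, 1 atm) at ωB97M-V/def2-TZVP//B3LYP-D3(BJ)/def2-SVP in the gas phase.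

The treatment after Grimme gives each vibration an entropy between that of a harmonic oscillator and that of a free rotor, closer to the rotor the softer the vibration, while zero-point energy and enthalpy stay harmonic. That treatment gives a barrier of 24.2 kcal/mol above the separated molecules, in free energy (low modes after Grimme, 1 atm) at ωB97M-V/def2-TZVP//B3LYP-D3(BJ)/def2-SVP in the gas phase. On the molar standard state, the harmonic route comes to a barrier of 21.3 kcal/mol above the separated molecules, in free energy (harmonic, 1 M) at ωB97M-V/def2-TZVP//B3LYP-D3(BJ)/def2-SVP in the gas phase. The same standard state with Grimme's low modes gives a barrier of 22.3 kcal/mol above the separated molecules, in free energy (low modes after Grimme, 1 M) at ωB97M-V/def2-TZVP//B3LYP-D3(BJ)/def2-SVP in the gas phase.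

Now the methods. On the geometries optimised at B3LYP-D3(BJ)/def2-SVP, the saddle point's and those of the minima on both sides, the barrier in electronic energy above the separated molecules in the gas phase comes to 5.0 kcal/mol at B3LYP-D3(BJ)/def2-SVP, 10.3 kcal/mol at B3LYP/6-31G(d), 8.1 kcal/mol at PBE0-D3(BJ)/def2-TZVP, 11.3 kcal/mol at ωB97X-D/def2-TZVP and 10.2 kcal/mol at ωB97M-V/def2-TZVP. Taking them one at a time, going from B3LYP-D3(BJ)/def2-SVP to B3LYP/6-31G(d)//B3LYP-D3(BJ)/def2-SVP, in electronic energy in the gas phase, raises the barrier, counted from the separated molecules, by 5.3 kcal/mol. Likewise, going from B3LYP-D3(BJ)/def2-SVP to PBE0-D3(BJ)/def2-TZVP//B3LYP-D3(BJ)/def2-SVP, in electronic energy in the gas phase, raises the barrier, counted from the separated molecules, by 3.1 kcal/mol. And going from B3LYP-D3(BJ)/def2-SVP to ωB97X-D/def2-TZVP//B3LYP-D3(BJ)/def2-SVP, in electronic energy in the gas phase, raises the barrier, counted from the separated molecules, by 6.3 kcal/mol.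

The ring is now closed. The path gives a -114.3 kcal/mol reaction energy between the minima at the two ends of the path, in electronic energy at B3LYP-D3(BJ)/def2-SVP in the gas phase. It also gives a -117.3 kcal/mol reaction energy between the minima at the two ends of the path, in electronic energy at ωB97M-V/def2-TZVP//B3LYP-D3(BJ)/def2-SVP in the gas phase. The two sides give a -119.6 kcal/mol reaction energy between the separate, relaxed molecules of the two sides, in electronic energy at ωB97M-V/def2-TZVP//B3LYP-D3(BJ)/def2-SVP in the gas phase. As for the overall energy change, the blind forecast of -72.0 kcal/mol for the reaction energy in electronic energy between the separate, relaxed molecules of the two sides at ωB97M-V/def2-TZVP//B3LYP-D3(BJ)/def2-SVP in the gas phase was 47.6 kcal/mol too high.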